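`CC(C)C[C:10]1=[CH:3][C:5](=[O:7])[C:2](=[O:1])[O:9]1`

A: Start at C2, which carries the carbonyl oxygen O1 and sits between the ring oxygen O9 and C5. C5 carries its own carbonyl oxygen O7, so two carbonyl carbons stand side by side in a five-membered ring. C3 bears one hydrogen and is double-bonded to C10, and C10 carries the isobutyl group and O9.

B: Write the step out.

A: As drawn, it is `CC(C)C[C:10]1=[CH:3][C:5](=[O:7])[C:2](=[O:1])[O:9]1>>CC(C)C[C:10]([CH:3]=[C:5]=[O:7])=[O:9].[C-:2]#[O+:1]`. The step drawn here, read from left to right, is a loss of carbon monoxide from a furan-2,3-dione to an alpha-oxoketene.

B: Which bonds go?

A: O9-C2 breaks and C2-C5 breaks, so both bonds meet at C2. Carbon monoxide leaves with C2 and O1. C5 and O7 end as the ketene terminus, and O9 ends as the ketone oxygen on C10.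

B: What would one expect from the structures alone?

A: The forecaster reasoned that a bond between two carbonyl carbons is weak because both carbons are electron-poor. It expected C2-C5 to stretch first. C5 would then become enolate-like, and C2 would be held by O9. Only after that should O9-C2 let go. That would make two stages through one saddle.

B: And where should the saddle sit?

A: The forecaster assumed the step to be uphill in electronic energy. It reasoned that an uphill step puts the saddle toward the product side, so it expected a late transition state.

B: How high would the barrier be?

A: The forecaster judged that this ring should lose carbon monoxide on moderate heating. It guessed its barrier from that.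

B: On what footing do the numbers stand?

A: What follows is electronic energy at B3LYP-D3(BJ)/def2-SVP in the gas phase wherever nothing else is named, with each barrier counted from the minimum at the reactant end of the path. The bond orders are of Wiberg's kind, in the IAO basis.

B: Where does the transition state lie?

A: The transition state comes at 48% of the stretch of the path in which the bonds change. By the bond orders, the blind forecast that the transition state would be late holds: the two breaking bonds have made 67% of their change in bond order at the transition state, on average: by that measure (under 40% early, over 60% late) it is late; where it lies on the way, in per cent of the stretch, is another measure.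

B: What do O9-C2 and C2-C5 look like at that saddle?

A: At 48% of the stretch of the path in which the bonds change the electronic energy at B3LYP-D3(BJ)/def2-SVP in the gas phase is 27.4 kcal/mol above the minimum at the reactant end of the path, with O9-C2 at 2.06 Å (bond order 0.26), C2-C5 at 2.08 Å (0.36).

B: How high does the barrier come out?

A: The calculation gives a 27.9 kcal/mol barrier in electronic energy above the minimum at the reactant end of the path at ωB97M-V/def2-TZVP//B3LYP-D3(BJ)/def2-SVP in the gas phase. Beside it stands a 27.4 kcal/mol barrier in electronic energy above the minimum at the reactant end of the path at B3LYP-D3(BJ)/def2-SVP in the gas phase. The blind forecast of 33.0 kcal/mol for the barrier in electronic energy above the minimum at the reactant end of the path at B3LYP-D3(BJ)/def2-SVP in the gas phase lies 5.6 kcal/mol over the calculated value.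

B: Do O9-C2 and C2-C5 change together or one after the other?

A: At the transition state, O9-C2 is further along than C2-C5. As to the sequence, the blind forecast that C2-C5 would change before O9-C2 along the path has the numbers leaning against it: they put O9-C2 ahead at the transition state, though not by enough on every measure for a firm call.

B: How many stages does the path have?

A: The forecast that the path would run in two stages does not hold: the path has a single stage.

B: What do O9-C2 and C2-C5 look like past the saddle?

A: At 77% of the stretch of the path in which the bonds change the electronic energy at B3LYP-D3(BJ)/def2-SVP in the gas phase is 24.6 kcal/mol above the minimum at the reactant end of the path, with O9-C2 at 2.32 Å (bond order 0.11), C2-C5 at 2.46 Å (0.11). The point at 77% of that stretch is not the path's end: its energy stands 6.6 kcal/mol above the minimum at the product end of the path. This step carries a reaction energy of 18.0 kcal/mol in electronic energy between the minima at the two ends of the path at B3LYP-D3(BJ)/def2-SVP in the gas phase.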